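In the diazo compound `O=S(=O)(c1ccccc1)[CH:2]=[N+:9]=[N-:8]`, the carbon C2 bears a phenylsulfonyl group and one hydrogen and is bonded to N9, which stands between C2 and the terminal nitrogen N8. In the alkene `C/[CH:5]=[CH:6]\C=O`, C5 bears a methyl group and one hydrogen, C6 bears a formyl group and one hydrogen, and the methyl and formyl groups are drawn cis across C5-C6. The two molecules are drawn as combining into one product, `C[C@H:5]1[C@H:2](S(=O)(=O)c2ccccc2)[N:9]=[N:8][C@H:6]1C=O`. As drawn, from left to right, this step is a 1,3-dipolar cycloaddition of a diazo compound to an alkene. That product contains a five-membered ring, whose atoms run C2, N9, N8, C6, C5 and back to C2. Two bonds are new on the product side, and each joins the two reactants. C2-C5 forms between the diazo carbon and the methyl-bearing alkene carbon. N8-C6 forms between the terminal nitrogen and the formyl-bearing alkene carbon. Drawn double in the reactants, C2-N9 drops to a single bond, and C5-C6 drops to a single bond. No atom leaves: the product holds every atom of both reactants. The positive formal charge on N9 and the negative formal charge on N8 are gone, and the product is drawn with no formal charge. C2, C5 and C6 each carry four single bonds in the product, which is drawn with a defined configuration at all three. The phenylsulfonyl, methyl and formyl groups stand on these three consecutive ring carbons, with the methyl-bearing C5 in the middle. All energies are electronic energies in the gas phase; the geometries come from B3LYP-D3(BJ)/def2-SVP and stay the same at both levels; each reaction energy is taken between the separate, relaxed molecules of the two sides. At M06-2X/def2-TZVP this step's reaction energy is -33.4 kcal/mol; at ωB97M-V/def2-TZVP it is -37.0 kcal/mol: the reaction energy shifts by -3.6 kcal/mol. Over 719 counted steps of this class, shifts run from -4.9 kcal/mol to -3.6 kcal/mol in eight cases of ten, with a median of -4.3 kcal/mol; this step, one of those counted, lies at the upper end of that span. For a further step in this class, take 4.3 kcal/mol off the value at M06-2X/def2-TZVP, and the result estimates that step's reaction energy at ωB97M-V/def2-TZVP; 0.7 kcal/mol is the margin, as far as that span reaches from the median; such a margin covers the move from one level to the other and says nothing of the error left at the second. This step by the rule: -33.4 kcal/mol less 4.3 kcal/mol comes to -37.7 kcal/mol, against -37.0 kcal/mol at ωB97M-V/def2-TZVP, a gap of 0.7 kcal/mol, inside the margin.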